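`c1ccc([N+:6](=[CH2:7])[O-:9])cc1.C[CH:3]=[CH2:5]>>C[C@@H:3]1[CH2:7][N:6](c2ccccc2)[O:9][CH2:5]1`

`c1ccc([N+:6](=[CH2:7])[O-:9])cc1.O=C[CH:3]=[CH2:5]>>O=C[C@H:3]1[CH2:7][N:6](c2ccccc2)[O:9][CH2:5]1`

One class holds both reactions shown: taken from left to right as drawn, either one is a 1,3-dipolar cycloaddition of a nitrone to an alkene.

The single change between the two drawings stands on C3: the methyl member has a methyl group there, the formyl member a formyl group. On the left-hand side of either reaction stand two separate molecules. One is the nitrone, shared by both members: C7 is a methylene end, double-bonded to N6, and N6 also carries the phenyl ring and O9, with a positive formal charge on N6 and a negative one on O9. The other is the alkene, with its double bond between C3 and C5 and a methylene end at C5. On the right-hand side of either reaction stands one molecule, an uncharged five-membered ring running C3, C7, N6, O9, C5 and back to C3. For both members the right-hand side has two bonds that the left-hand side lacks: C7-C3 forms and O9-C5 forms. C7-N6 drops to a single bond, and C3-C5 drops to a single bond. The changed group sits on C3 on both sides: on the left on a carbon of the double bond, on the right on a ring carbon. In either position it is attached directly to an atom whose bonds change.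

For both members the reaction energy is taken between the separate, relaxed molecules of the two sides, right-hand side less left-hand side; lower means further towards the negative; at 1.0 kcal/mol or less apart, two reaction energies are too close to call; at neither level is a structure relaxed again: reactants and products stand as optimised at B3LYP-D3(BJ)/def2-SVP; only the level changes; the reaction energies stay electronic and in the gas phase.

The methyl member's reaction energy at B3LYP/def2-SVP amounts to -28.8 kcal/mol, the formyl member's to -25.5 kcal/mol: the methyl member is lower in reaction energy by 3.3 kcal/mol.

For the reaction energy at B3LYP-D3(BJ)/def2-SVP the calculation returns -35.7 kcal/mol for the methyl member and -32.6 kcal/mol for the formyl member; the methyl member's reaction energy is the lower of the two, by 3.1 kcal/mol.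

The difference, the formyl member's reaction energy less the methyl member's, is itself a reaction energy: that of a formal exchange, the formyl member's reaction run forwards and the methyl member's run backwards.

The step from B3LYP/def2-SVP to B3LYP-D3(BJ)/def2-SVP changes the reaction energy of the methyl member by -6.9 kcal/mol and that of the formyl member by -7.1 kcal/mol; the difference between the two changes by 0.2 kcal/mol, from +3.3 kcal/mol to +3.1 kcal/mol.

In this class, where 542 pairs of 654 reactions are counted, a pair's difference changes by a median of 0.6 kcal/mol, against 7.2 kcal/mol for a reaction energy alone, both as sizes; in eight pairs out of ten the change is 1.2 kcal/mol or less; a lower member is named at B3LYP/def2-SVP in 382 pairs; at B3LYP-D3(BJ)/def2-SVP that member stays lower in 344, gives way in 2, and the call is too close in 36; this pair is one of the pairs counted for the class.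

For a pair of the class that was not counted, the difference at B3LYP-D3(BJ)/def2-SVP can be put equal to the one at B3LYP/def2-SVP, a rule that is off by 1.2 kcal/mol or less eight times out of ten; the ranking is kept in 344 of 382 ranked pairs; a difference changes by 0.6 kcal/mol in the median, a reaction energy on its own shifts by 7.2 kcal/mol: at least twice as much; whether either level is right in itself, these counts do not say.

This pair's own difference changes by 0.2 kcal/mol between the two settings, within the rule's 1.2 kcal/mol; the methyl member stays the lower member, at B3LYP/def2-SVP and at B3LYP-D3(BJ)/def2-SVP.

How often such an estimate holds was counted on some computed cases of the class; for further cases it may hold less often.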